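`CN1[CH2:8][C:5]([Si](C)(C)C)=[C:4](C)[CH2:7]1>>Cn1[cH:8][c:5]([Si](C)(C)C)[c:4](C)[cH:7]1.[H][H]`

`CN1[CH2:8][C:5](c2ccc([N+](=O)[O-])cc2)=[C:4](C)[CH2:7]1>>Cn1[cH:8][c:5](-c2ccc([N+](=O)[O-])cc2)[c:4](C)[cH:7]1.[H][H]`

The pair shown is made of two reactions of a single class: from left to right as drawn, a loss of dihydrogen from a five-membered ring (a 1,4-elimination across the ring) each time.

The trimethylsilyl member and the 4-nitrophenyl member differ at one place in the drawings: the group on C5. The left-hand side of each reaction is one molecule, a five-membered ring of one nitrogen and four carbons. C8 and C7 are the two ring carbons bonded to the nitrogen, and each has two hydrogens. C5 and C4 are joined by a double bond, and C4 carries a methyl group. The right-hand side of each reaction is two molecules: a five-membered ring with two double bonds, and dihydrogen.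

Both reactions change the same bonds. H8-H7 forms, and it is the one new bond. H8-C8 breaks, and C7-H7 breaks. Within the ring, C8-C5 rises to a double bond, C4-C7 rises to a double bond, and C5-C4 drops to a single bond.

In the trimethylsilyl member, C5 is bonded to a silicon atom that carries three methyl groups. In the 4-nitrophenyl member, C5 is bonded to a carbon of a benzene ring, and the nitro group stands on the opposite carbon of that ring, further off. On both sides of each reaction the group stands on C5, an atom of C8-C5 and of C5-C4. It is next to C8, the carbon of H8-C8. C4 lies between C5 and C7, the carbon of C7-H7.

Right-hand side less left-hand side, taken between the separate, relaxed molecules of the two sides: that is either member's reaction energy; the structures of reactants and products were optimised once, at B3LYP-D3(BJ)/def2-SVP, and both levels use them; two reaction energies within 1.0 kcal/mol of each other are too close to call; otherwise the more negative one is named as the lower; the four reaction energies are electronic energies, computed for the gas phase.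

Taken at B3LYP-D3(BJ)/def2-SVP, the reaction energy is 3.9 kcal/mol in the trimethylsilyl member's case and 5.0 kcal/mol in the 4-nitrophenyl member's: a difference of 1.1 kcal/mol, and the trimethylsilyl member lies lower.

At B3LYP-D3(BJ)/def2-TZVP, 2.8 kcal/mol is computed as the reaction energy of the trimethylsilyl member, 4.1 kcal/mol as that of the 4-nitrophenyl member, so that the trimethylsilyl member lies 1.3 kcal/mol lower.

Run the 4-nitrophenyl member's reaction forwards and the trimethylsilyl member's backwards, on paper: the energy of that exchange is the 4-nitrophenyl member's reaction energy less the trimethylsilyl member's.

Between B3LYP-D3(BJ)/def2-SVP and B3LYP-D3(BJ)/def2-TZVP the shifts in reaction energy are -1.1 kcal/mol for the trimethylsilyl member, -0.9 kcal/mol for the 4-nitrophenyl member; the difference between the two changes by 0.2 kcal/mol, from +1.1 kcal/mol to +1.3 kcal/mol.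

The count for this class covers 213 pairs built from 178 reactions: a pair's difference changes by a median of 0.1 kcal/mol, against 1.0 kcal/mol for a reaction energy alone, both as sizes; in eight pairs out of ten the change is 0.2 kcal/mol or less; 88 pairs can be ranked at B3LYP-D3(BJ)/def2-SVP, and at B3LYP-D3(BJ)/def2-TZVP the ranking is unchanged in 85, reversed in none and lost, as too close, in 3; this pair is part of that count.

For one more pair from the class, the difference at B3LYP-D3(BJ)/def2-TZVP can be put equal to the one at B3LYP-D3(BJ)/def2-SVP, a rule that is off by 0.2 kcal/mol or less eight times out of ten; the ranking is kept in 85 of 88 ranked pairs; single reaction energies are shifted at least twice as much, 1.0 kcal/mol against 0.1 kcal/mol in the median; what is measured is the change of level, not the error of either level.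

This pair: a change of 0.2 kcal/mol in the difference, within the 0.2 kcal/mol that covers eight pairs in ten; at B3LYP-D3(BJ)/def2-SVP as at B3LYP-D3(BJ)/def2-TZVP, the lower reaction energy belongs to the trimethylsilyl member.

How often such an estimate holds was counted on some computed cases of the class; for further cases it may hold less often.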